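Which bonds have to be made and broken in `N#C[C:7]([CH:3]=[CH2:1])=[CH2:6].C[C:8](c1ccccc1)=[S:5]>>C[C@@:8]1(c2ccccc2)[CH2:1][CH:3]=[C:7](C#N)[CH2:6][S:5]1`? C1-C8 forms and C6-S5 forms, and no bond is drawn as breaking. C8-S5 drops to a single bond, C1-C3 drops to a single bond, C7-C6 drops to a single bond, and C3-C7 rises to a double bond. At the transition state the reacting atoms C1, C3, C7, C6, S5 and C8 form a ring of six atoms, in all four members of this series.

What differs from member to member? The partner `C[C:8](=[S:5])c1ccccc1` stays the same throughout, with C8 and S5 as its reacting atoms and a methyl and a phenyl group on C8. The change lies in the group on C7 of the diene: the cyano member has `C=CC(=C)C#N`, the methoxy member `C=CC(=C)OC`, the methyl member `C=CC(=C)C` and the formyl member `C=CC(=C)C=O`.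

Where does that group sit relative to the reacting atoms? C7 is an inner carbon of the diene, bonded to C3 and to C6. The group therefore stands on the direct neighbour of C6, the end that takes up S5, while C1, the end that takes up C8, lies two bonds from C7. As drawn, the four fall into three kinds by the atom that joins the group to C7: the cyano and formyl groups join through a carbon with a multiple bond to nitrogen or oxygen, the methyl group through a carbon with single bonds alone, and the methoxy group through oxygen.

How high is each barrier? What follows is electronic energy at ωB97M-V/def2-TZVP on geometries from B3LYP-D3(BJ)/def2-SVP in the gas phase, with each barrier counted from the separated molecules, wherever nothing else is named. Set side by side, the barrier in electronic energy above the separated molecules at ωB97M-V/def2-TZVP//B3LYP-D3(BJ)/def2-SVP in the gas phase for the cyano member, 12.4 kcal/mol, is lower than that for the methoxy member, 14.3 kcal/mol. The other pair reads the same way round: the barrier in electronic energy above the separated molecules at ωB97M-V/def2-TZVP//B3LYP-D3(BJ)/def2-SVP in the gas phase for the formyl member, 10.3 kcal/mol, is lower than that for the methyl member, 13.4 kcal/mol. Across all four members, the calculation places a range of 4.0 kcal/mol between the lowest and the highest value of the barrier in electronic energy above the separated molecules at ωB97M-V/def2-TZVP//B3LYP-D3(BJ)/def2-SVP in the gas phase in the series.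

Which other quantity changes from member to member along with the barrier? The two sides of the reaction are the place to start: how do the relaxed molecules compare? In rising order of the reaction energy in electronic energy between the separate, relaxed molecules of the two sides at ωB97M-V/def2-TZVP//B3LYP-D3(BJ)/def2-SVP in the gas phase: the formyl member, -43.2 kcal/mol; the cyano member, -40.1 kcal/mol; the methyl member, -38.9 kcal/mol; the methoxy member, -33.9 kcal/mol. Does the reaction energy go along with the barrier here?

Among the four members, in every pair that differs in both, the lower barrier in electronic energy above the separated molecules at ωB97M-V/def2-TZVP//B3LYP-D3(BJ)/def2-SVP in the gas phase goes with the lower reaction energy between the separate, relaxed molecules of the two sides.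

The next thing to look at is the geometry of the saddle point. How long is the forming bond between C1 and C8 there? In rising order of the length of C1-C8 at the transition state: the methoxy member, 2.33 Å, and the methyl member, 2.34 Å, about the same; the cyano member, 2.53 Å; the formyl member, 2.58 Å. Does this distance go along with the barrier?

Among the four members, in every pair that differs in both, the lower barrier in electronic energy above the separated molecules at ωB97M-V/def2-TZVP//B3LYP-D3(BJ)/def2-SVP in the gas phase goes with the longer C1-C8 distance at the transition state.

The other forming bond comes next, at the same point on the path. In rising order of the length of C6-S5 at the transition state: the formyl member, 2.12 Å; the cyano member, 2.21 Å; the methoxy member, 2.32 Å; the methyl member, 2.39 Å. Does the C6-S5 distance go along with the barrier?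

Among the four members, in every pair that differs in both, except the methyl and methoxy pair, the lower barrier in electronic energy above the separated molecules at ωB97M-V/def2-TZVP//B3LYP-D3(BJ)/def2-SVP in the gas phase goes with the shorter C6-S5 distance at the transition state.

Bond orders are Wiberg bond orders in the IAO basis and charges are IAO charges, at B3LYP-D3(BJ)/def2-SVP. How evenly do the two new bonds change? In rising order of the synchronicity at the transition state: the formyl member, 0.51; the cyano member, 0.60; the methoxy member, 0.83, and the methyl member, 0.86, about the same.

How far have they come by the saddle point? In the two members with a multiple bond in the group, on average the two forming bonds stand at 40% of their change in bond order at the transition state of the cyano member, and on average the two forming bonds stand at 42% of their change in bond order at the transition state of the formyl member. For the remaining two, on average the two forming bonds stand at 37% of their change in bond order at the transition state of the methyl member, and on average the two forming bonds stand at 39% of their change in bond order at the transition state of the methoxy member.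

Where does each saddle point stand on its path? The transition state of the formyl member is central. The transition state of the cyano member is early; the transition state of the methyl member is early; the transition state of the methoxy member is early.

Which of the two new bonds has come further in the cyano and formyl members? C6-S5 is further along than C1-C8 at the transition state of the cyano member, and at the transition state of the formyl member, C1-C8 is less advanced than C6-S5.

The charges remain, atom by atom. What does sulfur carry at the saddle point? In rising order of the charge on S5 at the transition state: the methyl member, -0.05 e, and the methoxy member, -0.04 e, about the same; the cyano member, 0.01 e; the formyl member, 0.04 e. And the diene's end that meets C8? In rising order of the charge on C1 at the transition state: the formyl member, -0.29 e, and the cyano member, -0.28 e, about the same; the methoxy member, -0.25 e, and the methyl member, -0.25 e, about the same.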